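In `COc1ccc([C:2]2=[CH:8][C@H:9](C)[N:7]=[N:6][CH2:4]2)cc1`, N6 and N7 are joined by a double bond inside a six-membered ring. N7 is bonded to C9, which bears a methyl group and one hydrogen and is drawn as a stereocentre, and N6 is bonded to C4, a methylene carbon. C9 is also bonded to C8, a ring carbon with one hydrogen, and C4 is also bonded to C2. C2 and C8 share the carbon-carbon double bond of the ring, and C2 carries a phenyl ring with a methoxy group in the para position. The step as drawn is `COc1ccc([C:2]2=[CH:8][C@H:9](C)[N:7]=[N:6][CH2:4]2)cc1>>COc1ccc([C:2](/[CH:8]=[CH:9]\C)=[CH2:4])cc1.[N:7]#[N:6]`. As drawn, from left to right, this step is a retro-Diels-Alder loss of dinitrogen from a 3,6-dihydropyridazine to a diene. One molecule stands on the left and two stand on the right: the diene `[CH2:4]=[C:2](/[CH:8]=[CH:9]\C)c1ccc(OC)cc1` and dinitrogen, `[N:7]#[N:6]`. On the way from left to right, C9-N7 breaks and C4-N6 breaks, and N6 and N7 leave as one molecule, in which N6-N7 rises to a triple bond. No bond forms between atoms that were unbonded on the left. Among the carbons, C2-C4 rises to a double bond, C9-C8 rises to a double bond, and C8-C2 drops to a single bond. The open chain of the diene runs C4, C2, C8, C9, with C4 as its methylene end and the methoxyphenyl group on C2. C9 is now a doubly bonded carbon with one hydrogen and the methyl group, and the drawing places that methyl group cis to C2 across C9-C8. Both levels are run on one set of geometries, from B3LYP-D3(BJ)/def2-SVP; a reaction energy is the difference between the separate, relaxed molecules of the two sides; all energies are electronic energies in the gas phase. From B3LYP-D3(BJ)/def2-SVP to B3LYP-D3(BJ)/def2-TZVP this step's reaction energy goes from -27.8 kcal/mol to -33.8 kcal/mol; the shift is -6.0 kcal/mol. Within the class, over 345 counted steps, the median shift is -6.1 kcal/mol and eight of ten fall between -6.6 kcal/mol and -5.5 kcal/mol; this step, one of those counted, lies inside that span. On a further step of the class, take 6.1 kcal/mol off the value at B3LYP-D3(BJ)/def2-SVP, and the result estimates its reaction energy at B3LYP-D3(BJ)/def2-TZVP, allowing 0.6 kcal/mol (how far the span above reaches from its median); such a margin covers the move from one level to the other and says nothing of the error left at the second. On this step: -27.8 kcal/mol less 6.1 kcal/mol gives -33.9 kcal/mol, where B3LYP-D3(BJ)/def2-TZVP gives -33.8 kcal/mol, a gap of 0.1 kcal/mol, inside the margin.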